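In the azimine `C/[N:9]=[N+:4](\C)[N-:3]c1ccccc1`, a chain of three nitrogens, N9 carries a methyl group, the middle atom N4 carries a second methyl group and a formal positive charge, and N3 carries a phenyl group and a formal negative charge. N9 and N4 share a double bond, N4 and N3 a single bond. The alkyne `CS[C:6]#[CH:1]` has a methylthio group on C6, with sulfur bonded directly to that carbon, and C1 is the terminal carbon, bearing one hydrogen. The product drawn is `CS[C:6]1=[CH:1][N:9](C)[N:4](C)[N:3]1c1ccccc1`. The step drawn here, read from left to right, is a 1,3-dipolar cycloaddition of an azimine to an alkyne. Neither partner is symmetrical: the two ends of the nitrogen chain bear different groups, and the two alkyne carbons bear different groups. Two bonds form, each between an end of the nitrogen chain and a carbon of the alkyne: N9-C1 forms between the methyl-bearing nitrogen and the hydrogen-bearing carbon, and N3-C6 forms between the phenyl-bearing nitrogen and the sulfur-bearing carbon. N9-N4 drops to a single bond, and the triple bond C1-C6 becomes a double bond. The product is a five-membered ring of N3, N4, N9, C1 and C6, in which each of the three nitrogens has three single bonds and no formal charge. At the saddle point the reacting atoms form a ring of five atoms. Every barrier is taken from the separated molecules; every barrier here is an electronic energy at B3LYP-D3(BJ)/def2-SVP; nothing was optimised in a solvent model: the gas-phase geometries are kept, and the energy in such a model is computed on them as they are. This step's barrier is 5.7 kcal/mol in the gas phase and 9.8 kcal/mol in a conductor-like polarizable continuum model of acetonitrile, and the shift is +4.1 kcal/mol. Taking the 406 counted steps of the class together, the barrier shifts by a median of +3.6 kcal/mol, in eight of ten steps by +1.4 kcal/mol to +5.9 kcal/mol; this step belongs to those counted and lies within that span. With a further step of the class in view, to get the barrier in the conductor-like model of acetonitrile, add 3.6 kcal/mol to the one in the gas phase; the margin on that is 2.3 kcal/mol, the farthest that the span runs from its median; the margin takes up the spread of the shift: how near a continuum model comes to a real solvent is another matter; at 2.3 kcal/mol the margin is over half of the median's 3.6 kcal/mol: the rule says which way the barrier shifts rather than how far. Worked through for this step, 5.7 kcal/mol plus 3.6 kcal/mol equals 9.3 kcal/mol, while the conductor-like model of acetonitrile gives 9.8 kcal/mol, and that leaves 0.5 kcal/mol, inside the margin; the barrier in the gas phase, left as it is, lies 4.1 kcal/mol from the value computed in the conductor-like model of acetonitrile.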